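The reaction `C[C:8](=[CH2:7])[CH-:6][N+:9]#[C:1]c1ccco1>>C[C:8]1=[CH:6][N:9]=[C:1](c2ccco2)[CH2:7]1` carries a furan ring on C1 and a methyl group on C8. C7 is a methylene end, double-bonded to C8. Between the two ends of the chain stand N9, drawn with a positive charge, and C6, drawn with a negative charge and bearing one hydrogen.

Which bonds must change? C1-C7 forms, joining the two ends of the chain. C6-C8 rises to a double bond, C8-C7 drops to a single bond, and C1-N9 drops from a triple to a double bond. The product holds a five-membered ring, which carries both the furan ring and the methyl group.

The step drawn here, read from left to right, is a 1,5-electrocyclisation of a C-vinyl nitrile ylide.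

How high is the barrier to this step? And when someone quotes "the barrier", which number do they mean: does it stay the same from one kind of energy to the next, from one level to the next, and from one medium to the next?

A number needs its convention, so that comes first. Energies are given in electronic energy at ωB97M-V/def2-TZVP//B3LYP-D3(BJ)/def2-SVP in the gas phase and a barrier is counted from the reactant at its lowest located minimum, unless something else is named. On that footing, the calculation gives a 10.1 kcal/mol barrier above the reactant at its lowest located minimum, in electronic energy at ωB97M-V/def2-TZVP//B3LYP-D3(BJ)/def2-SVP in the gas phase.

What happens when the bare electronic energy gives way to other kinds of energy? Zero-point energy brings a 9.8 kcal/mol barrier above the reactant at its lowest located minimum, in electronic energy with zero-point energy at ωB97M-V/def2-TZVP//B3LYP-D3(BJ)/def2-SVP in the gas phase. The next kind along the way, enthalpy, comes out as a 9.2 kcal/mol barrier above the reactant at its lowest located minimum, in enthalpy at ωB97M-V/def2-TZVP//B3LYP-D3(BJ)/def2-SVP in the gas phase.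

The quantity that enters the rate constant of a step is the gap between the saddle point and the reactant once heat and the motions of the molecule are counted in. The harmonic treatment brings a 10.9 kcal/mol barrier above the reactant at its lowest located minimum, in free energy (harmonic, 1 atm) at ωB97M-V/def2-TZVP//B3LYP-D3(BJ)/def2-SVP in the gas phase. On the other standard state, the step has a 10.9 kcal/mol barrier above the reactant at its lowest located minimum, in free energy (harmonic, 1 M) at ωB97M-V/def2-TZVP//B3LYP-D3(BJ)/def2-SVP in the gas phase. The low modes after Grimme bring a 10.4 kcal/mol barrier above the reactant at its lowest located minimum, in free energy (low modes after Grimme, 1 atm) at ωB97M-V/def2-TZVP//B3LYP-D3(BJ)/def2-SVP in the gas phase. With those low modes and the other standard state, the step has a 10.4 kcal/mol barrier above the reactant at its lowest located minimum, in free energy (low modes after Grimme, 1 M) at ωB97M-V/def2-TZVP//B3LYP-D3(BJ)/def2-SVP in the gas phase.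

What does the level of theory do when the structures stay as they are? Level after level on the same structures (the saddle point and the minima on both sides, from B3LYP-D3(BJ)/def2-SVP), the barrier in electronic energy above the reactant at its lowest located minimum in the gas phase reads 12.1 kcal/mol at B3LYP-D3(BJ)/def2-SVP, 11.4 kcal/mol at B3LYP-D3(BJ)/def2-TZVP, 11.9 kcal/mol at M06-2X/6-31G(d), 12.2 kcal/mol at ωB97X-D/def2-SVP and 10.1 kcal/mol at ωB97M-V/def2-TZVP.

Each of these can also be set against the level of the geometry itself. For the first pair, going from B3LYP-D3(BJ)/def2-SVP to B3LYP-D3(BJ)/def2-TZVP//B3LYP-D3(BJ)/def2-SVP, in electronic energy in the gas phase, moves the barrier, counted from the reactant at its lowest located minimum, by 0.7 kcal/mol: the two values count as about the same. For the second, going from B3LYP-D3(BJ)/def2-SVP to M06-2X/6-31G(d)//B3LYP-D3(BJ)/def2-SVP, in electronic energy in the gas phase, moves the barrier, counted from the reactant at its lowest located minimum, by 0.2 kcal/mol: the two values count as about the same. For the third, going from B3LYP-D3(BJ)/def2-SVP to ωB97X-D/def2-SVP//B3LYP-D3(BJ)/def2-SVP, in electronic energy in the gas phase, moves the barrier, counted from the reactant at its lowest located minimum, by 0.1 kcal/mol: the two values count as about the same.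

Last comes the medium: what does a continuum around the molecule do to the barrier? Going from the gas phase to a conductor-like polarizable continuum model of acetonitrile at B3LYP-D3(BJ)/def2-SVP, in electronic energy, moves the barrier, counted from the reactant at its lowest located minimum, by 0.9 kcal/mol: the two values count as about the same. In turn, going from the gas phase to the SMD (solvation model based on density) continuum model of acetonitrile at B3LYP-D3(BJ)/def2-SVP, in electronic energy, moves the barrier, counted from the reactant at its lowest located minimum, by 0.7 kcal/mol: the two values count as about the same. Next, going from the gas phase to a conductor-like polarizable continuum model of toluene at B3LYP-D3(BJ)/def2-SVP, in electronic energy, moves the barrier, counted from the reactant at its lowest located minimum, by 0.5 kcal/mol: the two values count as about the same. Finally, going from the gas phase to the SMD (solvation model based on density) continuum model of toluene at B3LYP-D3(BJ)/def2-SVP, in electronic energy, moves the barrier, counted from the reactant at its lowest located minimum, by 0.2 kcal/mol: the two values count as about the same.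

Where does the step lead? It has a -43.1 kcal/mol reaction energy between the minima at the two ends of the path, in electronic energy at B3LYP-D3(BJ)/def2-SVP in the gas phase. It has a -50.4 kcal/mol reaction energy between the minima at the two ends of the path, in electronic energy at ωB97M-V/def2-TZVP//B3LYP-D3(BJ)/def2-SVP in the gas phase.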